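`CO[C:8]([O:3][CH2:6][C:5](F)=[CH2:1])=[CH2:4]`

A: Both reactions keep the same chain of six reacting atoms, C4, C8, O3, C6, C5 and C1, with a methoxy group on C8. The fluoro case is drawn `CO[C:8]([O:3][CH2:6][C:5](F)=[CH2:1])=[CH2:4]>>CO[C:8](=[O:3])[CH2:4][CH2:1][C:5](F)=[CH2:6]`, and the dimethylcarbamoyl case `CO[C:8](=[CH2:4])[O:3][CH2:6][C:5](C(=O)N(C)C)=[CH2:1]>>CO[C:8]([CH2:4][CH2:1][C:5](C(=O)N(C)C)=[CH2:6])=[O:3]`. In each, C4-C1 forms and O3-C6 breaks, and the six atoms close a ring at the transition state. Along the same path, C8-O3 and C6-C5 each rise to a double bond, while C4-C8 and C5-C1 each drop to a single bond.

B: And the one thing that differs?

A: The group on C5: fluoro in one reactant, dimethylcarbamoyl in the other. C5 lies on neither the forming nor the breaking bond. It is the direct neighbour of C1, which gains a bond, and of C6, which loses one.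

B: Then the open questions. How high is the barrier with each group? Does either of the two bonds answer to the change? What happens to the charge on the neighbours of C5?

A: Energies need a convention: barriers are counted from the reactant at its lowest located minimum; unless something else is named they are given in electronic energy, in the gas phase, at ωB97M-V/def2-TZVP//B3LYP-D3(BJ)/def2-SVP. For this pair, going from the dimethylcarbamoyl member to the fluoro member raises the barrier in electronic energy above the reactant at its lowest located minimum at ωB97M-V/def2-TZVP//B3LYP-D3(BJ)/def2-SVP in the gas phase by 5.3 kcal/mol, from 21.8 kcal/mol to 27.1 kcal/mol. A second convention, for the structures at the saddle point: bond orders are Wiberg bond orders in the IAO basis and charges are IAO charges, at B3LYP-D3(BJ)/def2-SVP.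

B: C6 is bonded to O3 and to C5. How far has O3-C6 come at each transition state?

A: The share of its change in bond order that O3-C6 has made at the transition state of the dimethylcarbamoyl member, 36%, is smaller than that at the transition state of the fluoro member, 46%.

B: C1 is the other neighbour of C5. What about C4-C1?

A: The share of its change in bond order that C4-C1 has made at the transition state of the dimethylcarbamoyl member, 32%, is larger than that at the transition state of the fluoro member, 26%.

B: Inside each member, how do the two bonds stand against each other?

A: At the transition state of the fluoro member, C4-C1 is less advanced than O3-C6, and at the transition state of the dimethylcarbamoyl member, O3-C6 and C4-C1 are about equally far along. The transition state is early in both members.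

B: Where does the step end?

A: The reaction energy in electronic energy between the separate, relaxed molecules of the two sides at ωB97M-V/def2-TZVP//B3LYP-D3(BJ)/def2-SVP in the gas phase for the dimethylcarbamoyl member, -39.1 kcal/mol, and that for the fluoro member, -38.4 kcal/mol, are about the same.

B: And the charges on the reacting atoms?

A: Start with C4 and O3: the two members are about the same in the charge on C4 and the charge on O3, all at the transition state. At C1 and C6 the members part. The charge on C1 at the transition state of the fluoro member, -0.27 e, is more negative than that at the transition state of the dimethylcarbamoyl member, -0.20 e. The charge on C6 at the transition state of the fluoro member, -0.15 e, is more negative than that at the transition state of the dimethylcarbamoyl member, -0.09 e.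

B: Does the barrier go with the charge on C6 at the transition state?

A: In this pair the lower barrier in electronic energy above the reactant at its lowest located minimum at ωB97M-V/def2-TZVP//B3LYP-D3(BJ)/def2-SVP in the gas phase goes with the less negative charge on C6 at the transition state.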